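Start from what the drawing can vouch for, before any energy enters: `CO[C@@H]1[C@@H]([N+](=O)[O-])[C@:9]2(C)[N:3]=[N:7][C@H:8]1[N:4]=[N:6]2>>CO[C@@H]1[C@@H]([N+](=O)[O-])[C:9](C)=[N:3][N:7]=[CH:8]1.[N:4]#[N:6]`. C9 carries a methyl group, and the ring carbon beside it carries the nitro group. C8 carries a hydrogen, and the ring carbon beside it carries the methoxy group. C9 and C8 are the two bridgeheads, joined by three bridges: N3 and N7, N6 and N4, and the two carbons bearing the nitro and methoxy groups. As drawn, from left to right, this step is a retro-Diels-Alder loss of dinitrogen from the bicyclic adduct of an azine and an alkene. What has to change can be read off as well. C9-N6 breaks and N4-C8 breaks, and N4 and N6 leave as one molecule. C9-N3 rises to a double bond, C8-N7 rises to a double bond, N4-N6 rises to a triple bond, and N7-N3 drops to a single bond. What remains is a six-membered ring that still holds both substituents and the methyl group.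

That much needs no computer. Two things remain open: how high does the saddle point stand, and is "the barrier" one number at all? A sceptic wants the terms agreed before any figure: energies are given in electronic energy at ωB97M-V/def2-TZVP//B3LYP-D3(BJ)/def2-SVP in the gas phase, unless something else is named, and a barrier is counted from the reactant at its lowest located minimum. The step, in the calculation, faces a barrier of 12.2 kcal/mol at ωB97M-V/def2-TZVP//B3LYP-D3(BJ)/def2-SVP in the gas phase, in electronic energy, above the reactant at its lowest located minimum.

Does that figure belong to the saddle point alone, or does it shift with the method that prices the same structures? Keep the geometries and change the level: the barrier in electronic energy above the reactant at its lowest located minimum in the gas phase, always with the saddle point and the minima on both sides as optimised at B3LYP-D3(BJ)/def2-SVP, comes to 8.9 kcal/mol at B3LYP-D3(BJ)/def2-SVP, 12.3 kcal/mol at PBE0-D3(BJ)/def2-SVP, 11.5 kcal/mol at PBE0-D3(BJ)/def2-TZVP and 12.2 kcal/mol at ωB97M-V/def2-TZVP. How big is each move away from the level that produced those geometries? Set against B3LYP-D3(BJ)/def2-SVP, PBE0-D3(BJ)/def2-SVP//B3LYP-D3(BJ)/def2-SVP raises the barrier, counted from the reactant at its lowest located minimum, by 3.4 kcal/mol, both in electronic energy in the gas phase. And what happens to that shift once the basis set changes as well? Set against B3LYP-D3(BJ)/def2-SVP, PBE0-D3(BJ)/def2-TZVP//B3LYP-D3(BJ)/def2-SVP raises the barrier, counted from the reactant at its lowest located minimum, by 2.6 kcal/mol, both in electronic energy in the gas phase.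

Those are the figures for the climb. Where does the step lead? The path ends with a -37.3 kcal/mol reaction energy at B3LYP-D3(BJ)/def2-SVP in the gas phase, in electronic energy, between the minima at the two ends of the path. The same path shows a -39.8 kcal/mol reaction energy at ωB97M-V/def2-TZVP//B3LYP-D3(BJ)/def2-SVP in the gas phase, in electronic energy, between the minima at the two ends of the path.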